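Which groups sit on or next to the reacting atoms of `C1CCC([C:3]2=[CH:5][CH:8]=[CH:4]C[CH2:6]2)C1>>C1CCC([C:3]2=[CH:6]C[CH2:4][CH:8]=[CH:5]2)C1`? The one substituent is a cyclopentyl group, held on C3 by a single bond. C6 bears two hydrogens, and H6 is one of them. C5, C8 and C4 bear one hydrogen each. An unlabelled methylene carbon links C4 to C6 and takes no part in the bond changes.

As drawn, from left to right, this step is a [1,5]-sigmatropic hydrogen shift.

What is the reactant? It is a cyclohexadiene, a ring of six carbons. Read around the ring, the atoms are C3, C5, C8, C4, the unlabelled methylene carbon and C6. The two double bonds are C3-C5 and C8-C4, linked through the single bond C5-C8. The diene therefore runs from C3 to C4, and C6 is attached at its C3 end.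

Which bonds change? H6-C6 breaks. H6-C4 forms, at the far end of the diene from C6. In the same step, C6-C3 rises to a double bond. C3-C5 drops to a single bond. C5-C8 rises to a double bond. C8-C4 drops to a single bond.

What does each reacting atom bear in the product? It is again a cyclohexadiene, now with its diene running through C6, C3, C5 and C8. C4 has become a methylene carbon carrying the former H6, and it stands beside the unlabelled methylene carbon. C6 bears one hydrogen. C3 keeps the cyclopentyl group, now on an inner carbon of the diene.

Barriers from the reactant at its lowest located minimum, in electronic energy, in the gas phase, on geometries optimised at B3LYP-D3(BJ)/def2-SVP. 44.3 kcal/mol at B3LYP-D3(BJ)/def2-SVP, 45.7 kcal/mol at ωB97M-V/def2-TZVP: this step's barrier moves by +1.4 kcal/mol between the two. Its class, 502 steps computed alike, has a median of +3.3 kcal/mol for that change, with eight of ten from +0.8 kcal/mol to +4.5 kcal/mol: this step lies inside that span. Add the class's median to a barrier at B3LYP-D3(BJ)/def2-SVP: in eight of ten or more of these steps the sum lay within 2.5 kcal/mol of the barrier at ωB97M-V/def2-TZVP; on a next step of the class allow for as much. Tried on this step: 47.6 kcal/mol expected, 45.7 kcal/mol found at ωB97M-V/def2-TZVP: off by 1.9 kcal/mol, inside the allowance.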